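The bonds we have to make and break in `O=C(c1cccc[c:2]1-[c:9]1[n:7][o:4][c:3](=O)[o:8]1)C(F)(F)F>>O=C(c1cccc[c:2]1[N:7]=[C:9]=[O:8])C(F)(F)F.O=[C:3]=[O:4]` go on the board like this: C2-N7 forms, and C2-C9, N7-O4 and C3-O8 break. As drawn, from left to right, this step is a loss of carbon dioxide from a dioxazolone to an isocyanate (the Lossen type). Let us read the drawing slowly. The left side carries a five-membered ring of C9, N7, O4, C3 and O8, attached to the benzene ring through C2, and the ring carbon next to C2 bears the trifluoroacetyl group. On the right, C2 is bonded to N7, N7 to C9, and C9 to O8, a chain that ends in the isocyanate. C3 departs with O4 and its own carbonyl oxygen as carbon dioxide. C9-O8 rises to a double bond, and O4-C3 rises to a double bond. The trifluoroacetyl group stands unchanged on both sides, and we leave it on the board as it is.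

How high does the saddle point of this step stand above the reactant? How large is the energy gap between the two sides? And how far apart do the numbers lie from one level to the next? We keep those questions open until the numbers are up.

The saddle point and the minima on both sides are optimised at B3LYP-D3(BJ)/def2-SVP, and each other level we use is a single point on those geometries. Now the convention for the board: what follows is electronic energy at B3LYP-D3(BJ)/def2-SVP in the gas phase wherever nothing else is named, with each barrier counted from the reactant at its lowest located minimum. On those structures the calculation finds a barrier in electronic energy above the reactant at its lowest located minimum at B3LYP-D3(BJ)/def2-SVP in the gas phase that comes to 39.4 kcal/mol. We keep the structures and turn to the next level, where this saddle point has a barrier in electronic energy above the reactant at its lowest located minimum at B3LYP/6-31G(d)//B3LYP-D3(BJ)/def2-SVP in the gas phase that comes to 39.0 kcal/mol. The third entry on the board is a barrier in electronic energy above the reactant at its lowest located minimum at M06-2X/def2-TZVP//B3LYP-D3(BJ)/def2-SVP in the gas phase that comes to 46.8 kcal/mol.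

Now the two sides as separate molecules, the isocyanate and carbon dioxide on the right. We write down a -47.2 kcal/mol reaction energy in electronic energy between the separate, relaxed molecules of the two sides at B3LYP-D3(BJ)/def2-SVP in the gas phase. Beside it goes a -45.4 kcal/mol reaction energy in electronic energy between the separate, relaxed molecules of the two sides at B3LYP/6-31G(d)//B3LYP-D3(BJ)/def2-SVP in the gas phase. The third entry in this column is a -44.9 kcal/mol reaction energy in electronic energy between the separate, relaxed molecules of the two sides at M06-2X/def2-TZVP//B3LYP-D3(BJ)/def2-SVP in the gas phase.

How far does each single point stand from the geometry's own level? Taking the levels in the order we used for the barriers, in electronic energy in the gas phase, the change from B3LYP-D3(BJ)/def2-SVP to B3LYP/6-31G(d)//B3LYP-D3(BJ)/def2-SVP moves the barrier, counted from the reactant at its lowest located minimum, by 0.4 kcal/mol, which counts as about the same. For the remaining level, in electronic energy in the gas phase, the change from B3LYP-D3(BJ)/def2-SVP to M06-2X/def2-TZVP//B3LYP-D3(BJ)/def2-SVP raises the barrier, counted from the reactant at its lowest located minimum, by 7.4 kcal/mol.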